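A: Start with the groups in `C/[N:1]=[C:2](C)/[CH:8]=[C:5](/c1cccc(Cl)c1)[CH3:3]>>C[NH:1]/[C:2](C)=[CH:8]\[C:5](c1cccc(Cl)c1)=[CH2:3]`: N1 bears a methyl group and a double bond to C2, C2 bears a second methyl group, C8 carries one hydrogen and links C2 to C5, and C5 bears a chlorophenyl ring with its chlorine meta. C3 is a methyl carbon on C5, and it holds H3.

B: Which bonds must change?

A: H3-C3 breaks and H3-N1 forms. C3-C5 rises to a double bond, C5-C8 drops to a single bond, C8-C2 rises to a double bond and C2-N1 drops to a single bond.

A: As drawn, from left to right, this step is a [1,5] sigmatropic shift of hydrogen from a methyl group, cis to the imine carbon and facing the lone pair of nitrogen, to the nitrogen of a 1-azadiene, giving a dienamine.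

B: From the structures alone, what would one expect of the climb?

A: The forecaster reasoned that the hydrogen would move in one concerted shift through a constrained cyclic arrangement. It argued that this shift should demand a partly broken carbon-hydrogen bond. It thought the nitrogen lone pair would accept the hydrogen somewhat more willingly than a carbon end would, and it judged that help to be modest.

B: And the end of the path?

A: The forecaster argued that an imine should sit below its enamine tautomer. It expected the loss of alkene substitution to add to that gap, and it thought the extended conjugation and amine donation would offset this only in part. It concluded that the product should lie uphill of the reactant.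

B: How high is the climb in the calculation?

A: Unless something else is named, an energy here is an electronic energy at ωB97M-V/def2-TZVP on geometries from B3LYP-D3(BJ)/def2-SVP in the gas phase and a barrier is counted from the reactant at its lowest located minimum. The step has a barrier of 25.9 kcal/mol at ωB97M-V/def2-TZVP//B3LYP-D3(BJ)/def2-SVP in the gas phase, in electronic energy, above the reactant at its lowest located minimum. For that climb, the blind forecast of 36.0 kcal/mol for the barrier in electronic energy above the reactant at its lowest located minimum at ωB97M-V/def2-TZVP//B3LYP-D3(BJ)/def2-SVP in the gas phase was 10.1 kcal/mol too high.

B: What do other levels give on these geometries?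

A: On the geometries optimised at B3LYP-D3(BJ)/def2-SVP, the saddle point's and those of the minima on both sides, the barrier in electronic energy above the reactant at its lowest located minimum in the gas phase comes to 21.6 kcal/mol at B3LYP-D3(BJ)/def2-SVP, 19.7 kcal/mol at PBE0-D3(BJ)/def2-SVP, 21.3 kcal/mol at PBE0-D3(BJ)/def2-TZVP, 23.1 kcal/mol at ωB97X-D/def2-SVP and 25.9 kcal/mol at ωB97M-V/def2-TZVP.

B: And each shift, one at a time?

A: Going from B3LYP-D3(BJ)/def2-SVP to PBE0-D3(BJ)/def2-SVP//B3LYP-D3(BJ)/def2-SVP, in electronic energy in the gas phase, lowers the barrier, counted from the reactant at its lowest located minimum, by 1.9 kcal/mol. Next, going from B3LYP-D3(BJ)/def2-SVP to PBE0-D3(BJ)/def2-TZVP//B3LYP-D3(BJ)/def2-SVP, in electronic energy in the gas phase, moves the barrier, counted from the reactant at its lowest located minimum, by 0.3 kcal/mol: the two values count as about the same. Then, going from B3LYP-D3(BJ)/def2-SVP to ωB97X-D/def2-SVP//B3LYP-D3(BJ)/def2-SVP, in electronic energy in the gas phase, raises the barrier, counted from the reactant at its lowest located minimum, by 1.5 kcal/mol.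

B: Does a continuum solvent move the climb?

A: Four such settings are at hand. At B3LYP-D3(BJ)/def2-SVP, in electronic energy, a conductor-like polarizable continuum model of acetonitrile in place of the gas phase moves the barrier, counted from the reactant at its lowest located minimum, by 0.3 kcal/mol: the two values count as about the same. Next, at B3LYP-D3(BJ)/def2-SVP, in electronic energy, the SMD (solvation model based on density) continuum model of acetonitrile in place of the gas phase moves the barrier, counted from the reactant at its lowest located minimum, by 0.4 kcal/mol: the two values count as about the same. Then, at B3LYP-D3(BJ)/def2-SVP, in electronic energy, a conductor-like polarizable continuum model of toluene in place of the gas phase moves the barrier, counted from the reactant at its lowest located minimum, by 0.2 kcal/mol: the two values count as about the same. Finally, at B3LYP-D3(BJ)/def2-SVP, in electronic energy, the SMD (solvation model based on density) continuum model of toluene in place of the gas phase moves the barrier, counted from the reactant at its lowest located minimum, by 0.1 kcal/mol: the two values count as about the same.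

B: Where does the step lead?

A: The path ends with a reaction energy of 0.7 kcal/mol at ωB97M-V/def2-TZVP//B3LYP-D3(BJ)/def2-SVP in the gas phase, in electronic energy, between the minima at the two ends of the path. The same path also carries a reaction energy of 0.4 kcal/mol at B3LYP-D3(BJ)/def2-SVP in the gas phase, in electronic energy, between the minima at the two ends of the path. The calculation also has a reaction energy of 0.7 kcal/mol at ωB97M-V/def2-TZVP//B3LYP-D3(BJ)/def2-SVP in the gas phase, in electronic energy, between the reactant and the product, each at its lowest located minimum. The blind forecast of 4.0 kcal/mol for the reaction energy in electronic energy between the reactant and the product, each at its lowest located minimum at ωB97M-V/def2-TZVP//B3LYP-D3(BJ)/def2-SVP in the gas phase was 3.3 kcal/mol too high.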